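`CC(C)C[CH2:4]/[CH:3]=[CH:5]\[CH:7]=[CH:9]/[CH:6]=[CH2:1]`

Start with what sits on the reacting atoms. C4 carries an isobutyl group and the hydrogen H4, and its neighbour C3 opens a conjugated chain of three double bonds that ends at C1, a bare methylene end. Here is the step as drawn: `CC(C)C[CH2:4]/[CH:3]=[CH:5]\[CH:7]=[CH:9]/[CH:6]=[CH2:1]>>CC(C)C\[CH:4]=[CH:3]/[CH:5]=[CH:7]\[CH:9]=[CH:6]/[CH3:1]`.

As drawn, from left to right, this step is a [1,7]-sigmatropic hydrogen shift.

Which bonds change? H4-C1 forms and H4-C4 breaks. C4-C3, C5-C7 and C9-C6 each rise to a double bond, while C3-C5, C7-C9 and C6-C1 each drop to a single bond.

What would you expect from these structures alone? The forecaster reasoned that the reactant already had cis internal double bonds placed to bring C1 close to C4. The forecaster pictured a helical transition structure with H4 shared between C4 and C1. It expected that helix to be easy to reach, and it concluded that the barrier should be that of a well-preorganized shift. For the energy of the step, the forecaster expected the conjugated triene to be preserved. The monosubstituted end double bond should become a disubstituted one bearing a methyl group. The cis geometry at C4-C3 should cost part of that gain. The product should end more stable than the reactant.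

Before any number, fix the terms: unless something else is named, an energy here is an electronic energy at ωB97M-V/def2-TZVP on geometries from B3LYP-D3(BJ)/def2-SVP in the gas phase, and a barrier is counted from the reactant at its lowest located minimum. How high is the climb, then? The calculation arrives at a barrier of 27.7 kcal/mol in electronic energy above the reactant at its lowest located minimum at ωB97M-V/def2-TZVP//B3LYP-D3(BJ)/def2-SVP in the gas phase. The blind forecast of 24.0 kcal/mol for the barrier in electronic energy above the reactant at its lowest located minimum at ωB97M-V/def2-TZVP//B3LYP-D3(BJ)/def2-SVP in the gas phase came out 3.7 kcal/mol too low.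

That is the bare electronic energy, and you can go on from it, one kind of energy at a time. Next comes a barrier of 25.0 kcal/mol in electronic energy with zero-point energy above the reactant at its lowest located minimum at ωB97M-V/def2-TZVP//B3LYP-D3(BJ)/def2-SVP in the gas phase.

The enthalpy of activation is the enthalpy of the saddle point minus that of the reactant, which means the electronic energy difference plus the zero-point and thermal energies of both and the pressure-volume term.

For this step you read a barrier of 24.0 kcal/mol in enthalpy above the reactant at its lowest located minimum at ωB97M-V/def2-TZVP//B3LYP-D3(BJ)/def2-SVP in the gas phase. Now the free energy: here stands a barrier of 27.1 kcal/mol in free energy (harmonic, 1 atm) above the reactant at its lowest located minimum at ωB97M-V/def2-TZVP//B3LYP-D3(BJ)/def2-SVP in the gas phase. Going from electronic energy to free energy (harmonic, 1 atm) at B3LYP-D3(BJ)/def2-SVP in the gas phase moves the barrier, counted from the reactant at its lowest located minimum, by 0.6 kcal/mol, which counts as about the same. What of the standard state? You read a barrier of 27.1 kcal/mol in free energy (harmonic, 1 M) above the reactant at its lowest located minimum at ωB97M-V/def2-TZVP//B3LYP-D3(BJ)/def2-SVP in the gas phase. And the low modes? The calculation has a barrier of 26.5 kcal/mol in free energy (low modes after Grimme, 1 atm) above the reactant at its lowest located minimum at ωB97M-V/def2-TZVP//B3LYP-D3(BJ)/def2-SVP in the gas phase, and beside it a barrier of 26.5 kcal/mol in free energy (low modes after Grimme, 1 M) above the reactant at its lowest located minimum at ωB97M-V/def2-TZVP//B3LYP-D3(BJ)/def2-SVP in the gas phase.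

From where is all of this counted? The minimum at the reactant end of the path is a starting point of its own, and from it the climb comes out as a barrier of 19.5 kcal/mol in electronic energy above the minimum at the reactant end of the path at ωB97M-V/def2-TZVP//B3LYP-D3(BJ)/def2-SVP in the gas phase.

Where does the step lead? The path ends with a reaction energy in electronic energy between the minima at the two ends of the path at ωB97M-V/def2-TZVP//B3LYP-D3(BJ)/def2-SVP in the gas phase that comes to -5.2 kcal/mol. You also get a reaction energy in electronic energy between the minima at the two ends of the path at B3LYP-D3(BJ)/def2-SVP in the gas phase that comes to -5.1 kcal/mol. Last comes a reaction energy in electronic energy between the separate, relaxed molecules of the two sides at ωB97M-V/def2-TZVP//B3LYP-D3(BJ)/def2-SVP in the gas phase that comes to -1.6 kcal/mol. The blind forecast of -3.0 kcal/mol for the reaction energy in electronic energy between the separate, relaxed molecules of the two sides at ωB97M-V/def2-TZVP//B3LYP-D3(BJ)/def2-SVP in the gas phase came out 1.4 kcal/mol too low, which counts as a hit.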